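On the left of `CC[S@@:5]([S:8][CH2:9]C)=[O:4]>>C[CH:9]=[S:8].CC[S:5][OH:4]`, an ethyl group sits on S5 and a second ethyl group sits on S8, joined through its methylene carbon C9.

As drawn, from left to right, this step is a syn elimination of a thiosulfinate over five centres, giving a thiocarbonyl compound and a sulfenic acid.

What else stands at the reacting atoms? S5 bears O4 by a double bond, and it is also bonded to S8. S8 has two neighbours, S5 and C9. C9 bears a methyl group and a second hydrogen beside H9.

Which bonds change? H9 passes from C9 to O4: H9-C9 breaks and H9-O4 forms. S8-S5 breaks. C9-S8 rises to a double bond, and S5-O4 drops to a single bond. At the saddle point, O4, S5, S8, C9 and H9 form a ring of five atoms.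

What comes apart? The thiocarbonyl compound `C[CH:9]=[S:8]` holds C9 and S8, with the methyl group on C9. The sulfenic acid `CC[S:5][OH:4]` holds S5, bonded to its ethyl group and to O4, and O4 carries the former H9.

Barriers are told in electronic energy, at B3LYP-D3(BJ)/def2-SVP; a solvent model enters by single points alone, on the geometries optimised in the gas phase; each barrier stands above the reactant at its lowest located minimum.

This step's barrier is 18.8 kcal/mol in a conductor-like polarizable continuum model of acetonitrile and 18.0 kcal/mol in the SMD (solvation model based on density) continuum model of acetonitrile; the shift with the change of model is -0.8 kcal/mol.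

In the class as counted, 89 steps, eight of ten shifts lie from -0.7 kcal/mol to -0.3 kcal/mol, around a median of -0.5 kcal/mol; this step belongs to those counted and lies below that span.

With a further step of the class in view, take 0.5 kcal/mol off its barrier in the conductor-like model of acetonitrile to estimate the one in the SMD model of acetonitrile; the margin on that is 0.2 kcal/mol, the farthest that the span runs from its median; the margin speaks of the shift alone and leaves open whether either model is right.

For the step at hand, 18.8 kcal/mol less 0.5 kcal/mol gives 18.3 kcal/mol; computed in the SMD model of acetonitrile, the barrier is 18.0 kcal/mol, and that leaves 0.3 kcal/mol, outside the margin; the barrier in the conductor-like model of acetonitrile, left as it is, lies 0.8 kcal/mol from the value computed in the SMD model of acetonitrile. The def2-SVP basis is too small for the bonds of oxidised sulfur. On the same geometries the more reliable ωB97M-V/def2-TZVP puts this step's gas-phase barrier 10.2 kcal/mol higher than B3LYP-D3(BJ)/def2-SVP does.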